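The bonds to be made and broken are read from `COc1ccc([C:9]2=[CH:4][CH2:8][S:6](=O)(=O)[C@H:1]2C)cc1>>COc1ccc(/[C:9]([CH:4]=[CH2:8])=[CH:1]\C)cc1.O=[S:6]=O`: C8-S6 and C1-S6 break, and both belong to S6, the one ring atom that leaves. The reactant is a five-membered ring of four carbon atoms and one sulfur atom, with a carbon-carbon double bond in the ring and two oxygen atoms doubly bonded to the sulfur. On one side of S6 stands C8, a methylene carbon; on the other stands C1, a stereogenic carbon that carries one hydrogen and a methyl group. C1 is bonded to C9, which carries a para-methoxyphenyl group and is doubly bonded to C4. C4 carries one hydrogen and is bonded to C8. S6 departs with its two oxygen atoms as a molecule of sulfur dioxide, and the bonds among the remaining four carbon atoms change: C4-C9 drops to a single bond, C8-C4 rises to a double bond and C9-C1 rises to a double bond. The organic product is an open-chain diene in which C8 is a terminal methylene and C1 carries its methyl group on the same side of the new double bond as the aryl group on C9.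

The numbers of 34 reactions of our own computing, each, as drawn, a cheletropic loss of sulfur dioxide from a 3-sulfolene to a diene, stand together on a card (a summary in numbers, counted over reactions of one class) of this reaction's class; they all start from a 2-methyl-3-sulfolene with a group at position 3, or a 2-phenyl-3-sulfolene with a group at position 3 or 4; for each the path counted is the one that forms the new stereogenic double bond in the (Z) form. At ωB97M-V/def2-TZVP//B3LYP-D3(BJ)/def2-SVP in the gas phase, all energies are electronic; a barrier counts from the minimum at the reactant end of the path. From 31.9 kcal/mol to 37.2 kcal/mol run the middle eight tenths of the card's barriers; the median of all is 33.0 kcal/mol. How far the median of the others carries as an estimate, the members show: left out in turn and given it, they are missed by 1.5 kcal/mol on the mean; for 74% of them it lies within two kcal/mol. Made without this reaction, the estimate is 33.0 kcal/mol. For this reaction the calculation gives a barrier of 32.6 kcal/mol. Among the card's barriers this one lies inside the span that holds eight of ten. The estimate missed by 0.4 kcal/mol, too high; that is smaller than the card's mean error of 1.5 kcal/mol. Of the two breaking bonds the card counts, in each reaction, the shorter and the longer; at the saddle point, the shorter breaking bond (C1-S6 here): between 2.17 Å and 2.29 Å in eight of ten of the card's reactions, 2.21 Å by the card's estimate, 2.18 Å in the calculation; the longer breaking bond (C8-S6 here): between 2.36 Å and 2.52 Å in eight of ten of the card's reactions, 2.41 Å by the card's estimate, 2.39 Å in the calculation.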